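`C/[C:3](N)=[C:1](\O)[CH2:5][CH:8]=O>>C[C@@:3](N)([CH:8]=O)[C:1](O)=[CH2:5]` displays the bonds that change. The reactant as drawn is an enol carrying an amino and a methyl group on one alkene carbon, a hydroxyl group on the other, and a methylene group that holds a formyl group. The formyl group migrates: C3-C8 forms and C5-C8 breaks, and the reacting atoms form a ring of four atoms at the transition state.

Atom by atom, the IAO charge, at B3LYP-D3(BJ)/def2-SVP, in e at the reactant end of the path, then at the transition state, then at the product end: C8 0.26, 0.21, 0.27; C5 -0.30, -0.40, -0.37; C1 0.12, 0.27, 0.19; C3 0.06, 0.03, 0.08. C1 is the carbon that bears the hydroxyl group, placed between the methylene carbon and the amino-bearing carbon; in the calculation, on the way to the transition state C1 has become more positive by 0.15 e: the largest such shift among the labelled atoms.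

Once more in the order reactant end of the path, transition state, product end, the bonds that change have these Wiberg orders (IAO basis, at B3LYP-D3(BJ)/def2-SVP): C3-C8 0.03, 0.45, 0.93; C5-C8 0.99, 0.48, 0.02; C5-C1 0.98, 1.23, 1.82; C1-C3 1.65, 1.17, 0.94. C3-C8 joins the formyl carbon to the carbon that carries the amino and methyl groups, while C5-C8 is its link to the methylene carbon, and at the transition state the bonds that form or break have gone through about the same share of their change in bond order: 47% to 53%. The transition state has a single imaginary frequency of 764i cm-1; of the stretching of the two forming and breaking bonds in that mode C5-C8 makes up the largest share, 56%. In the drawing C5-C1 rises to a double bond. C1-C3 drops to a single bond, and both of these bonds end at the hydroxyl-bearing carbon. Reactant end of the path, transition state, product end: in that order, the sum of the Wiberg orders of the changing bonds that end at one atom: C1 (C5-C1 and C1-C3): 2.63, 2.40, 2.76, the transition state's the lowest of the three. For the migration of the formyl group across the enol carbons the computed path has a 53.6 kcal/mol barrier in electronic energy above the minimum at the reactant end of the path at ωB97M-V/def2-TZVP//B3LYP-D3(BJ)/def2-SVP in the gas phase.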